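Look at the ring with me before anything else. The reactant `C[Si](C)(C)O[C@H:7]1[CH:8]=[CH:5][CH:2]=[CH:4]1` is a five-membered carbon ring, and only one of its carbons is saturated: C7. That carbon carries two things you need to keep in view, the hydrogen H7 and the oxygen of a trimethylsiloxy group. On either side of C7 stand C8 and C4, each at one end of the diene. The product is `C[Si](C)(C)O[C:7]1=[CH:8][CH:5]=[CH:2][CH2:4]1`.

Which bonds change? H7-C7 breaks and H7-C4 forms. In the drawing C7-C8 rises to a double bond and C8-C5 drops to a single bond. Likewise C5-C2 rises to a double bond and C2-C4 drops to a single bond. The oxygen stays on C7 throughout, so it ends up on a doubly bonded carbon.

What would you expect from the structures alone? A forecaster who saw no numbers reasoned that the oxygen lone pairs should weaken the bond from C7 to its hydrogen. It reasoned that the same lone pairs would be shared with the diene in the product, so the product should be the more stable side. Both effects were expected to bring the barrier below that of an unsubstituted ring of this kind. The forecaster pictured a single cyclic transition state with the hydrogen bridging both carbons, and it thought that bond breaking and bond making would go together. No intermediate or shoulder was expected on the way. Because the step should release energy, the forecaster concluded that the transition state would come early.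

Now walk along the path. Two conventions you need: what follows is electronic energy at B3LYP-D3(BJ)/def2-SVP in the gas phase wherever nothing else is named, with each barrier counted from the minimum at the reactant end of the path, and the bond orders are of Wiberg's kind, in the IAO basis.

Where does H7 stand at the start of the stretch? In the calculation, at 1% of the stretch of the path in which the bonds change the electronic energy at B3LYP-D3(BJ)/def2-SVP in the gas phase is 6.3 kcal/mol above the minimum at the reactant end of the path, with H7-C4 at 1.89 Å (bond order 0.04), H7-C7 at 1.13 Å (0.83).

Keep your eye on the same two distances and move on to the product side. There, at 79% of that stretch the energy is 7.8 kcal/mol, with H7-C4 at 1.16 Å (bond order 0.77), H7-C7 at 1.62 Å (0.12).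

Between these two points lies the top. How high is it? The path's own summit corresponds to a barrier of 20.8 kcal/mol in electronic energy above the minimum at the reactant end of the path at B3LYP-D3(BJ)/def2-SVP in the gas phase. A single-point energy on the same geometries yields a barrier of 22.2 kcal/mol in electronic energy above the minimum at the reactant end of the path at ωB97M-V/def2-TZVP//B3LYP-D3(BJ)/def2-SVP in the gas phase. On the height, then, the blind forecast of 23.0 kcal/mol for the barrier in electronic energy above the minimum at the reactant end of the path at B3LYP-D3(BJ)/def2-SVP in the gas phase was 2.2 kcal/mol too high.

Is there any stop on the way? The blind forecast that the path would run in one stage holds: the path runs in one stage.

And where on the stretch does the summit sit? The computed path says that the transition state comes at 48% of the stretch of the path in which the bonds change. The blind forecast that the transition state would be early does not hold: judged by how far the bond changes have come, the transition state is central.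

That leaves the sequence of the two bonds to hydrogen. For each bond you can ask where its change reaches the midpoint: H7-C7 reaches half of its change at 49% of the stretch of the path in which the bonds change, and H7-C4 reaches half of its change at 53% of that stretch. As to the sequence itself, the blind forecast that the two bonds would change together along the path is left without a verdict here.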